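In `CCC(=O)c1cccc(-[n:5]2[n:6][c:2](C)[o:1][c:4]2=O)c1>>CCC(=O)c1cccc([N-:5][N+:6]#[C:2]C)c1.O=[C:4]=[O:1]` two bonds have to break, C2-O1 and N5-C4, and no bond forms between atoms that were apart in the reactant. The reactant is a five-membered heterocycle with two neighbouring nitrogen atoms, one ring oxygen and two ring carbons. Round the ring, N5 is bonded to N6, N6 to C2 by a double bond as drawn, C2 to O1, O1 to C4, and C4 back to N5. C4 is a carbonyl carbon, with an exocyclic oxygen beside its ring neighbours O1 and N5. C2 bears a methyl group. N5 bears a benzene ring, and that ring carries a propanoyl group in the meta position to N5. The propanoyl group is a ketone, with an ethyl group on its carbonyl carbon. Both cuts lie in the ring and divide it into two pieces. C4 departs with O1 and its exocyclic oxygen as carbon dioxide, in which C4-O1 rises to a double bond. The other product is an open chain of C2, N6 and N5, in which C2-N6 is a triple bond, N6 carries a formal positive charge and N5 a formal negative charge.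

A card (a summary in numbers, counted over reactions of one class) of this reaction's class rests on 33 reactions that we have computed ourselves; each is, as drawn, a loss of carbon dioxide from a 1,3,4-oxadiazol-2(3H)-one to a nitrile imine; these reactions all start from a 1,3,4-oxadiazol-2(3H)-one with a methyl, phenyl or pentafluorophenyl group at position 5 and a carbon-bound group on the nitrogen at position 3. Electronic energies throughout, at ωB97M-V/def2-TZVP//B3LYP-D3(BJ)/def2-SVP in the gas phase; barriers are measured from the minimum at the reactant end of the path. On the card the middle eight tenths of the barriers run from 57.3 kcal/mol to 60.1 kcal/mol, around a median of 59.2 kcal/mol. How far the median of the others carries as an estimate, the members show: left out in turn and given it, they are missed by 0.9 kcal/mol on the mean; for 88% of them it lies within two kcal/mol. Estimated from the other members alone, this reaction's barrier is 59.2 kcal/mol. The calculation on this reaction itself puts the barrier at 58.6 kcal/mol. Against the card's middle eight tenths this barrier lies inside the span. The estimate missed by 0.6 kcal/mol, too high; that is smaller than the card's mean error of 0.9 kcal/mol. At the saddle point, C2-O1: between 2.27 Å and 2.46 Å in eight of ten of the card's reactions, 2.30 Å by the card's estimate, 2.30 Å in the calculation; N5-C4: between 1.66 Å and 1.78 Å in eight of ten of the card's reactions, 1.76 Å by the card's estimate, 1.75 Å in the calculation.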